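`Clc1ccc(/[CH:8]=[S+:4]/[O-:9])cc1.CS[C:5]#[CH:3]`

Take the two drawings and read them with me. Both reactions start from the same sulfine, `[O-:9]/[S+:4]=[CH:8]/c1ccc(Cl)cc1`, with the chlorinated aryl ring on C8 and O9 on S4. What is the other partner? It is a terminal alkyne, with hydrogen on C3 and the varied group on C5: `[CH:3]#[C:5]SC` in the methylthio member, `[CH:3]#[C:5]Cl` in the chloro member. Which bonds must form? C8-C5 forms and O9-C3 forms, and the product is a ring of five atoms: C8, S4, O9, C3 and C5. Now you can place the change. The group sits directly on C5, an atom that gains a new bond, and C3 stands right next to it.

What does that do to the barrier? Listen to how the forecaster reasoned from these structures. The forecaster reasoned that chlorine would be the weaker pi donor and the stronger inductive acceptor. The forecaster thought the chloroalkyne would keep low-lying empty pi orbitals for the filled orbital of the sulfine. The forecaster expected the methylthio group to push electron density onto C3 and to lift the empty orbitals of its alkyne. The forecaster judged that the methylthio group would also be the larger neighbour for the aryl ring at the forming C8-C5 bond. The forecaster concluded that the chloro member would have the lower barrier, and it also guessed the size of the gap.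

Energies are given in electronic energy at ωB97M-V/def2-TZVP//B3LYP-D3(BJ)/def2-SVP in the gas phase, unless something else is named, and a barrier is counted from the separated molecules. The blind forecast that the chloro member would have the lower barrier does not hold: the barrier in electronic energy above the separated molecules at ωB97M-V/def2-TZVP//B3LYP-D3(BJ)/def2-SVP in the gas phase for the methylthio member, 16.8 kcal/mol, is lower than that for the chloro member, 19.7 kcal/mol. What about the size of the gap? The blind forecast of 2.0 kcal/mol for the gap by which the chloro member would lie below the other, both barriers taken in electronic energy above the separated molecules at ωB97M-V/def2-TZVP//B3LYP-D3(BJ)/def2-SVP in the gas phase, came out 4.9 kcal/mol too large. Set side by side, the barrier in electronic energy above the separated molecules at ωB97M-V/def2-TZVP//B3LYP-D3(BJ)/def2-SVP in the gas phase of the chloro member lies 2.9 kcal/mol above that of the methylthio member.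

Now look inside each transition state. Bond orders are Wiberg bond orders in the IAO basis, at B3LYP-D3(BJ)/def2-SVP. The group sits on C5. The two bonds to ask about are therefore the new ones, C8-C5 and O9-C3. At the transition state of the methylthio member, O9-C3 and C8-C5 are about equally far along, and C8-C5 and O9-C3 are about equally far along at the transition state of the chloro member. How do the two members compare on these bonds? The two members are about the same in the mean share of their change in bond order that the two forming bonds have made, the share of its change in bond order that C8-C5 has made, the share of its change in bond order that O9-C3 has made and the synchronicity, all at the transition state. And where on the path do you find them? The transition state is early in both members.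

Where does the step end? The reaction energy in electronic energy between the separate, relaxed molecules of the two sides at ωB97M-V/def2-TZVP//B3LYP-D3(BJ)/def2-SVP in the gas phase for the methylthio member, -53.6 kcal/mol, is higher than that for the chloro member, -56.8 kcal/mol. Finally, you can hold the first pair of barriers against this one, where the barrier in electronic energy above the separated molecules at B3LYP-D3(BJ)/def2-SVP in the gas phase for the methylthio member, 6.8 kcal/mol, is lower than that for the chloro member, 9.9 kcal/mol.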